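`C[c:8]1[n:2][n:4][n:9](-c2ccccc2[N+](=O)[O-])[n:1]1>>C[C:8]#[N+:1][N-:9]c1ccccc1[N+](=O)[O-].[N:2]#[N:4]`

`COCc1ccccc1-[n:9]1[n:4][n:2][c:8](C)[n:1]1>>COCc1ccccc1[N-:9][N+:1]#[C:8]C.[N:4]#[N:2]`

Each of the two reactions drawn here, read from left to right, is a loss of dinitrogen from a 2-substituted tetrazole to a nitrile imine.

In both the nitro member and the methoxymethyl member the reacting core is the same: a five-membered ring of one carbon and four nitrogen atoms, with a methyl group on C8 and a substituted phenyl ring on N9. Going round the ring, C8 is bonded to N2, N2 to N4, N4 to N9, N9 to N1, and N1 back to C8. Two ring bonds break, C8-N2 and N9-N4, and no bond forms between atoms that are apart in the reactant. The ring opens at these two places into two fragments. N2 and N4 depart as dinitrogen, with N4-N2 drawn as a triple bond in that product. The other fragment keeps the chain of C8, N1 and N9: C8-N1 is drawn as a triple bond, N1 carries a formal positive charge and N9 a formal negative charge. The methyl group and the phenyl ring stay on the atoms that carry them in the tetrazole. This fragment is the nitrile imine. The one change between the members lies on the phenyl ring: on the ring carbon adjacent to the carbon bonded to N9, the nitro member carries a nitro group, and the methoxymethyl member carries a methoxymethyl group, attached through its methylene carbon. This group stands two phenyl carbons away from N9, an atom whose bond to N4 breaks. The nitro group and the methoxymethyl group are drawn unchanged on the product side.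

No lower barrier is named where the two lie within 1.0 kcal/mol; the zero of both barriers is the reactant at its lowest located minimum; the geometries come from B3LYP-D3(BJ)/def2-SVP for both kinds of energy, the harmonic frequencies from the same level; the barriers are given at B3LYP-D3(BJ)/def2-SVP, in the gas phase, all of them; 298.15 K and 1 atm, ideal gas, are the conditions of the free energies. In electronic energy one finds a barrier of 33.7 kcal/mol for the nitro member and of 37.1 kcal/mol for the methoxymethyl member; between the two lies a gap of 3.4 kcal/mol, the nitro member being the lower. The nitro member's barrier stands at 31.1 kcal/mol and the methoxymethyl member's at 32.5 kcal/mol in free energy: the two lie 1.4 kcal/mol apart, and the nitro member has the lower barrier. From electronic energy to free energy the nitro member's barrier moves by -2.6 kcal/mol and the methoxymethyl member's by -4.6 kcal/mol; the methoxymethyl member's barrier less the nitro member's makes a gap of +3.4 kcal/mol before the change and of +1.4 kcal/mol after, a move of 2.0 kcal/mol. For the 46 pairs counted in this class, which 46 reactions make up, the median size of a barrier's move is 4.7 kcal/mol, that of a gap's move 0.2 kcal/mol; 0.6 kcal/mol or less is the move of eight gaps in ten; among the 30 pairs with a called gap in electronic energy the order is the same in free energy for 25, the other way round for none and too close to call for 5; the count takes in this pair too. With a further pair of the class in view, the gap in electronic energy stands for the gap in free energy, give or take 0.6 kcal/mol in eight cases of ten; the barriers themselves move at least twice as far: 4.7 kcal/mol in the median against 0.2 kcal/mol; the 0.6 kcal/mol comes from the spread of the gaps' moves and says nothing of the error of the harmonic treatment. For this pair the gap's move is 2.0 kcal/mol: beyond the 0.6 kcal/mol that covers eight cases of ten; the pair's order holds: the nitro member has the lower barrier in electronic energy and in free energy.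

How often such an estimate holds was counted on some computed cases of the class; for further cases it may hold less often.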